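Which bond has to be made and which has to be broken in `C/[N:8]=[C:9](\C)[O:4][C:1](=O)c1ccc(Br)cc1>>C[N:8]([C:9](C)=[O:4])[C:1](=O)c1ccc(Br)cc1`? The step drawn here, read from left to right, is a Mumm rearrangement.

N8-C1 is the bond to be made, and O4-C1 is the bond to be broken. Both belong to the same carbon, C1, which is handed from an oxygen to a nitrogen.

What sits at these atoms in the reactant, `C/[N:8]=[C:9](\C)[O:4][C:1](=O)c1ccc(Br)cc1`? C1 is a carbonyl carbon: it carries a doubly bonded oxygen, a benzene ring with bromine in the para position, and O4. O4 is the link of the chain, singly bonded to C1 and to C9. C9 bears a methyl group and is double-bonded to N8. N8 bears a methyl group of its own. As drawn, the two methyl groups lie on the same side of the double bond between C9 and N8, and O4 lies across from the methyl group on N8.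

Which other bonds change? Two more change in order, with neither made nor broken. C9-O4 rises to a double bond, and C9-N8 drops to a single bond.

What stays as it was? The aryl ring with its bromine, both methyl groups and the carbonyl oxygen on C1 keep their bonds. Neither molecule carries a formal charge, and the two are isomers.

What is new in the product, `C[C:9](=[O:4])[N:8](C)[C:1](=O)c1ccc(Br)cc1`? It is an imide: N8 now bears three carbons, namely its methyl group, C1 and C9, and O4 is now the carbonyl oxygen of C9.

Gas phase, electronic energies, barriers from the reactant at its lowest located minimum; the geometries come from B3LYP-D3(BJ)/def2-SVP.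

From M06-2X/def2-TZVP to ωB97M-V/def2-TZVP this step's barrier goes from 24.8 kcal/mol to 22.0 kcal/mol: by -2.8 kcal/mol.

Among the 39 steps of its class computed alike the median move is -2.5 kcal/mol; between -2.9 kcal/mol and -2.1 kcal/mol lie eight of ten: this step lies inside that span.

For a next step of this class computed alike: add the class's median to the barrier at M06-2X/def2-TZVP and allow for 0.4 kcal/mol: so near the sum came to the barrier at ωB97M-V/def2-TZVP in eight of ten or more of these steps.

Held against this step: the sum, 22.3 kcal/mol, lies 0.3 kcal/mol from the barrier at ωB97M-V/def2-TZVP, 22.0 kcal/mol: inside the allowance.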